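Which bonds change between the labelled atoms of this reaction, and what barrier does the calculation give for it? On the left of `N#Cc1ccc([C:8]#[N+:2][S-:5])cc1.CS[CH:7]=[CH2:6]>>CS[C@@H:7]1[C:8](c2ccc(C#N)cc2)=[N:2][S:5][CH2:6]1`, C8 bears a benzene ring with a cyano group para to it, and C7 bears a methylthio group. As drawn, from left to right, this step is a 1,3-dipolar cycloaddition of a nitrile sulfide to an alkene.

The nitrile sulfide `N#Cc1ccc([C:8]#[N+:2][S-:5])cc1` has C8 triple-bonded to N2 and N2 singly bonded to S5, and the drawing places a positive formal charge on N2 and a negative one on S5. C8 carries no hydrogen: its one other neighbour is a carbon of the benzene ring. The cyano group stands para to that carbon and is untouched by the bond changes as drawn. The alkene `[CH2:6]=[CH:7]SC` is methyl vinyl sulfide. Its C7 and C6 are joined by a double bond, C7 bears one hydrogen and the sulfur of the methylthio group, and C6 is a methylene end with two hydrogens. That sulfur is a different atom from S5 and stays outside the changes.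

The two ends of the nitrile sulfide, C8 and S5, each bond to one alkene carbon. C8 pairs with C7, and the C8-C7 bond forms. S5 pairs with C6, and the S5-C6 bond forms. The C7-C6 bond drops to a single bond. The C8-N2 bond is drawn triple on the left and double on the right.

The product `CS[C@H:7]1[CH2:6][S:5][N:2]=[C:8]1c1ccc(C#N)cc1` holds one new five-membered ring of three carbons, one nitrogen and one sulfur. In it, C7 is a stereocentre bearing the methylthio group, C8 bears the benzene ring, S5 now bears the methylene C6, and neither formal charge remains.

On geometries from B3LYP-D3(BJ)/def2-SVP throughout: electronic energies in the gas phase, with barriers from the separated molecules. +3.5 kcal/mol: by so much this step's barrier moves from B3LYP-D3(BJ)/def2-SVP, 5.5 kcal/mol, to B3LYP-D3(BJ)/def2-TZVP, 9.0 kcal/mol. Over 453 steps of the class, computed alike, that change has a median of +3.0 kcal/mol; its middle eight tenths run from +2.2 kcal/mol to +4.1 kcal/mol: this step lies inside that span. A next step of this class computed alike: its barrier at B3LYP-D3(BJ)/def2-SVP plus the class's median, give or take 1.1 kcal/mol, is what to expect at B3LYP-D3(BJ)/def2-TZVP: it held in eight of ten or more of these steps. On this step itself 5.5 kcal/mol with the median added gives 8.5 kcal/mol, 0.5 kcal/mol from the 9.0 kcal/mol at B3LYP-D3(BJ)/def2-TZVP: within that allowance.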